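How far does the barrier of this step differ from one level of theory to the next, when the structures are optimised only once?

Let us begin with the groups on and next to the reacting atoms, as drawn: `C[C:7](=[S:9])[O:6][c:5]1cccc(-c2cccc(F)c2)c1>>C[C:7]([S:9][c:5]1cccc(-c2cccc(F)c2)c1)=[O:6]`. On the left, C7 carries a methyl group, a double bond to S9 and a single bond to O6. O6 links C7 to C5, a carbon of a benzene ring. That ring bears a second benzene ring in the meta position to C5, and the second ring carries a fluorine atom, also in a meta position. On the right, C5 is bonded to S9, and C7 still carries its methyl group. The C5-S9 bond forms and the C5-O6 bond breaks. O6-C7 rises to a double bond, and C7-S9 drops to a single bond.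

As drawn, from left to right, this step is a 1,3 shift of an aryl group from oxygen to sulfur in O-aryl thiono compounds.

Two questions are open. How high is the barrier of this change at each level? And what reaction energy does each level give? To answer them, we need the structures themselves. The saddle point and the minima on both sides were optimised at B3LYP-D3(BJ)/def2-SVP, and every other level here is a single point on those geometries.

The setting, unless another is named: electronic energy, B3LYP-D3(BJ)/def2-SVP, the gas phase, with a barrier measured from the reactant at its lowest located minimum.

Start with the level of the optimisation. The calculation finds a barrier that comes to 42.0 kcal/mol in electronic energy above the reactant at its lowest located minimum at B3LYP-D3(BJ)/def2-SVP in the gas phase. For the two ends of the step, it has a reaction energy that comes to -11.2 kcal/mol in electronic energy between the reactant and the product, each at its lowest located minimum at B3LYP-D3(BJ)/def2-SVP in the gas phase.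

Now take the next functional, keeping the basis set. This single point yields a barrier that comes to 42.2 kcal/mol in electronic energy above the reactant at its lowest located minimum at B3LYP/def2-SVP//B3LYP-D3(BJ)/def2-SVP in the gas phase. For reactant and product, we read a reaction energy that comes to -10.7 kcal/mol in electronic energy between the reactant and the product, each at its lowest located minimum at B3LYP/def2-SVP//B3LYP-D3(BJ)/def2-SVP in the gas phase. Set against the level of the optimisation, in electronic energy in the gas phase, the change from B3LYP-D3(BJ)/def2-SVP to B3LYP/def2-SVP//B3LYP-D3(BJ)/def2-SVP moves the barrier, counted from the reactant at its lowest located minimum, by 0.2 kcal/mol: the two values count as about the same.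

Next, keep that first functional and change the basis set. Here we have a barrier that comes to 39.7 kcal/mol in electronic energy above the reactant at its lowest located minimum at B3LYP-D3(BJ)/def2-TZVP//B3LYP-D3(BJ)/def2-SVP in the gas phase. Its counterpart for the two ends is a reaction energy that comes to -13.6 kcal/mol in electronic energy between the reactant and the product, each at its lowest located minimum at B3LYP-D3(BJ)/def2-TZVP//B3LYP-D3(BJ)/def2-SVP in the gas phase. Against the starting level, in electronic energy in the gas phase, the change from B3LYP-D3(BJ)/def2-SVP to B3LYP-D3(BJ)/def2-TZVP//B3LYP-D3(BJ)/def2-SVP lowers the barrier, counted from the reactant at its lowest located minimum, by 2.3 kcal/mol.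

One level remains, and it differs from the level of the optimisation in both name and basis set. Its single point gives a barrier that comes to 47.6 kcal/mol in electronic energy above the reactant at its lowest located minimum at M06-2X/6-31G(d)//B3LYP-D3(BJ)/def2-SVP in the gas phase. Between the two ends stands a reaction energy that comes to -9.0 kcal/mol in electronic energy between the reactant and the product, each at its lowest located minimum at M06-2X/6-31G(d)//B3LYP-D3(BJ)/def2-SVP in the gas phase. Finally, in electronic energy in the gas phase, the change from B3LYP-D3(BJ)/def2-SVP to M06-2X/6-31G(d)//B3LYP-D3(BJ)/def2-SVP raises the barrier, counted from the reactant at its lowest located minimum, by 5.6 kcal/mol.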